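Let me read the groups off the drawing: `c1(OC)ccc(/[CH:8]=[CH:1]/C(=O)Nc2ccccn2)cc1.[CH:3]1=[CH:6]C[CH:2]=[CH:5]1.FC(c1cc(cc(C(F)(F)F)c1)NC(Nc1cc(C(F)(F)F)cc(C(F)(F)F)c1)=S)(F)F>>COc1ccc([C@@H:8]2[C@H:1]([C@@H:6]3C[C@H:2]2[CH:5]=[CH:3]3)C(Nc2ncccc2)=O)cc1.C(F)(F)(F)c1cc(cc(NC(Nc2cc(C(F)(F)F)cc(C(F)(F)F)c2)=S)c1)C(F)(F)F`. C8 carries the methoxyphenyl ring. C1 carries the amide carbonyl, and the amide nitrogen bears a pyridine ring. C8 and C1 are the two alkene carbons of the substrate. C2 and C6 are the outer carbons of the diene in the cyclopentadiene. The diaryl thiourea stands unchanged on both sides, with trifluoromethyl groups on its two aryl rings.

In kind, the step is a Diels-Alder reaction of an unsaturated carbonyl compound with a thiourea beside it.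

Now I list the changes. Two bonds form: C8-C2 and C1-C6. C8-C1 becomes single. C2-C5 and C3-C6 drop to single bonds too. C5-C3 becomes a double bond.

What would one expect from the structures? The forecaster had the drawings, the bonds that change, the method and the questions, and no number. The forecaster pictured the diaryl thiourea as a spectator holding the amide carbonyl oxygen. It reasoned that this hold would make the alkene a better electron acceptor. It judged an amide a weaker acceptor than an ester or a ketone. It expected the methoxyphenyl group on C8 to give electron density into the alkene and to raise the barrier. It expected the locked reactive shape of the cyclopentadiene to work against this. It thought the electron-poor thiourea would lower the barrier as well.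

Next, the geometry. The forecaster reasoned that carbonyl polarisation would make C8 the electrophilic end. It expected C8-C2 to run ahead of C1-C6. It thought the aryl group on C8 would temper that gap. The origin of both energies and geometries is OrbMol v2 (a neural network potential). The potential stands in for ωB97M-V/def2-TZVPD. Energies and geometries both carry a correction from a small network taught on similar steps at the potential's target DFT level.

I turn to the transition state. The computed structure has C8-C2 of length 2.09 Å and C1-C6 at 2.31 Å in the transition structure. The guess of 2.12 Å for C8-C2 is 0.03 Å longer than the calculated value. The forecast of 2.38 Å for C1-C6 is 0.07 Å longer than the calculated value. For comparison, the product has C8-C2 of length 1.57 Å at the path's end and a C1-C6 distance of 1.57 Å at the end of the path.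

Now I want the bonding in that one structure. The bond orders are of Wiberg's kind, taken from GFN2-xTB. The two new links show a bond order of 0.38 for C8-C2 in the transition structure and a bond order of 0.26 for C1-C6. The alkene of the substrate shows a bond order of 1.39 for C8-C1. The diene carbons show a bond order of 1.42 for C2-C5, a bond order of 1.41 for C5-C3 and a bond order of 1.48 for C3-C6.

That leaves the energy. Counting starts at the minimum at the start of the path, with gas-phase electronic energy; at the reactant end the molecules form one complex. The step needs a 19.9 kcal/mol barrier. The blind guess of 19.0 kcal/mol for the barrier lies 0.9 kcal/mol under the calculated value. For the balance of the whole step, I write down a -18.1 kcal/mol reaction energy, from one end of the path to the other, with the products still together as one complex. A single arrangement and conformer of the partners was followed, and a lower one is not ruled out. A hydrogen bond that is not drawn joins a hydrogen on nitrogen of the diaryl thiourea to a carbonyl oxygen at all three points. Not drawn is a hydrogen bond at all three points, from another hydrogen on nitrogen of the diaryl thiourea to a ring nitrogen. The carbonyl group on the alkene lies under the diene (endo), and the other approach is not told here.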